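`C[C:10]1=[C:2](c2ncco2)[C:6](=[O:4])[C:5](=[O:1])[O:3]1`

The five-membered ring of the reactant holds one oxygen, O3, and four carbons. C10 is bonded to O3 and bears a methyl group, and its neighbour C2 bears an oxazolyl ring. C6 and C5 are adjacent carbonyl carbons carrying O4 and O1, and C5 closes the ring to O3. The reaction as drawn is `C[C:10]1=[C:2](c2ncco2)[C:6](=[O:4])[C:5](=[O:1])[O:3]1>>C[C:10]([C:2](c1ncco1)=[C:6]=[O:4])=[O:3].[C-:5]#[O+:1]`. The step drawn here, read from left to right, is a loss of carbon monoxide from a furan-2,3-dione to an alpha-oxoketene. Two bonds break, O3-C5 and C5-C6, and both belong to C5, which leaves with O1 as carbon monoxide. In the drawn products, O3-C10 rises to a double bond, C2-C10 drops to a single bond, C6-C2 rises to a double bond and C5-O1 rises to a triple bond.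

The forecaster reasoned that the formation of so stable a small molecule as carbon monoxide would drive the fragmentation. It reasoned that O3-C5 was the more polar and more easily stretched bond and would lengthen first. C5-C6 should then follow as the ketene forms. The forecaster expected the whole process to pass through a single transition state in one stage, with no intermediate on the way. The forecaster judged that this transition state would be central, since two bonds must break before the two products exist.

Now the path itself, from the reactant end. Barriers are counted from the minimum at the reactant end of the path; unless something else is named they are given in electronic energy, in the gas phase, at B3LYP-D3(BJ)/def2-SVP. The bond orders are of Wiberg's kind, in the IAO basis. The atoms to watch are O3, C5 and C6: 2% into the stretch of the path in which the bonds change, the electronic energy at B3LYP-D3(BJ)/def2-SVP in the gas phase stands at 5.1 kcal/mol above the minimum at the reactant end of the path; O3-C5 is 1.47 Å long (bond order 0.87), C5-C6 is 1.64 Å long (0.83). Do the two bonds around C5 change together or one after the other? The blind forecast that O3-C5 would change before C5-C6 along the path stays open: the calculation does not settle it. Where does the transition state lie? The transition state lies at 57% of the stretch of the path in which the bonds change. How high does the path climb to reach it? The calculation gives a barrier of 29.8 kcal/mol in electronic energy above the minimum at the reactant end of the path at ωB97M-V/def2-TZVP//B3LYP-D3(BJ)/def2-SVP in the gas phase. Beside it stands a barrier of 31.9 kcal/mol in electronic energy above the minimum at the reactant end of the path at B3LYP-D3(BJ)/def2-SVP in the gas phase. The blind forecast of 30.0 kcal/mol for the barrier in electronic energy above the minimum at the reactant end of the path at B3LYP-D3(BJ)/def2-SVP in the gas phase was 1.9 kcal/mol too low, which counts as a hit. On the place of this saddle point along the bond changes, the blind forecast that the transition state would be central does not hold: judged by how far the bond changes have come at the transition state, 76% on average (under 40% early, over 60% late), the transition state is late; the per cent of the stretch says where it lies on the way, which is another measure. The blind forecast that the path would run in one stage does not hold: the path runs in two stages through a single transition state, with no minimum between them. Beyond the saddle point, O3, C5 and C6 are again the atoms to look at: 74% into the stretch of the path in which the bonds change, the electronic energy at B3LYP-D3(BJ)/def2-SVP in the gas phase stands at 30.9 kcal/mol above the minimum at the reactant end of the path; O3-C5 is 2.31 Å long (bond order 0.12), C5-C6 is 2.45 Å long (0.13). The point at 74% of that stretch is not the path's end: its energy stands 9.4 kcal/mol above the minimum at the product end of the path. The step as a whole comes with a reaction energy of 21.5 kcal/mol in electronic energy between the minima at the two ends of the path at B3LYP-D3(BJ)/def2-SVP in the gas phase. With the geometries unchanged, a better level, ωB97M-V/def2-TZVP, gives this step a reaction energy of +14.1 kcal/mol.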